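The forecaster saw the structures and the bonds that change, and it saw no number from the calculation. The step as drawn is `COc1cccc([C@H:2](C)/[CH:7]=[CH:9]\[CH:3]=[CH2:1])c1>>COc1cccc(/[C:2](C)=[CH:7]\[CH:9]=[CH:3]/[CH3:1])c1`. The step drawn here, read from left to right, is a [1,5]-sigmatropic hydrogen shift.

Start with the drawing. C2 carries H2, a methyl group and an aryl ring, with a methoxy group meta to the chain. From C2 the carbon chain runs through C7, C9 and C3 to the methylene end, C1. H2-C2 breaks and H2-C1 forms. C2-C7 rises to a double bond, and so does C9-C3. C7-C9 drops to a single bond, and so does C3-C1.

The forecaster reasoned that the carbon chain would share partial radical or ionic character at the transition state. It reasoned that the methyl group and the aryl ring on C2 would stabilise that shared centre, which should lower the barrier against a chain without them. The meta methoxy group should matter little. It reasoned that the ordered transition state would pay a small entropic penalty against the flexible open chain.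

For the geometry, the forecaster pictured H2 roughly midway between C2 and C1. The forecaster expected a more stable product and a well stabilised C2. That should tilt the transition state slightly toward the reactant, with H2-C2 a little shorter than H2-C1. Even so, the forecaster judged the transition state to be central.

Now the calculation, beginning with the climb. Unless something else is named, barriers are counted from the minimum at the reactant end of the path and given in free energy (harmonic, 1 atm), in the gas phase, at ωB97M-V/def2-TZVP//B3LYP-D3(BJ)/def2-SVP. The calculation gives a 33.6 kcal/mol barrier above the minimum at the reactant end of the path, in free energy (harmonic, 1 atm) at ωB97M-V/def2-TZVP//B3LYP-D3(BJ)/def2-SVP in the gas phase. The blind forecast of 30.0 kcal/mol for the barrier in free energy (harmonic, 1 atm) above the minimum at the reactant end of the path at ωB97M-V/def2-TZVP//B3LYP-D3(BJ)/def2-SVP in the gas phase lies 3.6 kcal/mol under the calculated value. The whole step comes with a -4.8 kcal/mol reaction energy between the minima at the two ends of the path, in free energy (harmonic, 1 atm) at ωB97M-V/def2-TZVP//B3LYP-D3(BJ)/def2-SVP in the gas phase.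

Turning to the geometry, the path opens with H2-C2 at 1.10 Å at the reactant end of the path. The optimised saddle point has H2-C2 at 1.45 Å at the transition state. The forecast of 1.40 Å for H2-C2 is 0.05 Å shorter than the calculated value and counts as a hit. On the receiving carbon the same structure shows H2-C1 at 1.45 Å. The forecast of 1.47 Å for H2-C1 is 0.02 Å longer than the calculated value and counts as a hit. The path closes with H2-C1 at 1.10 Å at the product end of the path.

Charges and bond orders come next, and charges are IAO charges and bond orders are Wiberg bond orders in the IAO basis, at B3LYP-D3(BJ)/def2-SVP. The migrating hydrogen has a charge of 0.13 e on H2 at the reactant end of the path and a charge of 0.13 e on H2 at the transition state. On the carbon giving it up, the values are a charge of -0.10 e on C2 at the reactant end of the path and a charge of -0.05 e on C2 at the transition state. The receiving carbon has a charge of -0.28 e on C1 at the reactant end of the path and a charge of -0.34 e on C1 at the transition state.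

Along the carbon chain, the saddle point shows C2-C7 with a bond order of 1.29 and C7-C9 with a bond order of 1.51. Toward the methylene end it shows C9-C3 with a bond order of 1.41 and C3-C1 with a bond order of 1.42. The two bonds to the hydrogen stand at H2-C1 with a bond order of 0.46 and H2-C2 with a bond order of 0.45. Along the path the bonds change in one stage. Along the path H2-C2 and H2-C1 change together. H2-C1 has made 47% of its change in bond order at the transition state, and H2-C2 has made 52% of its change in bond order. On average the two forming and breaking bonds stand at 50% of their change in bond order. The blind forecast that the transition state would be central holds: this is a central transition state.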